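The bonds to be made and changed in `N#CC[N:2]=[N+:5]=[N-:1].CC(=O)N[C:7](C)=[CH2:3]>>CC(=O)N[C@@:7]1(C)[N:1]=[N:5][N:2](CC#N)[CH2:3]1` are N2-C3 and N1-C7, which form, and N2-N5 and C3-C7, each of which drops to a single bond. The step drawn here, read from left to right, is a 1,3-dipolar cycloaddition of an azide to an alkene.

The first molecule is a small organic azide. Its chain of three nitrogens runs from N2, which carries the cyanomethyl group, through N5, which has the formal positive charge, to N1 at the end, which has the formal negative charge. N2-N5 and N5-N1 are both drawn as double bonds in the azide. The cyano group stands one methylene away from N2, and its atoms carry no labels in the reaction as drawn.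

The second molecule is an acetamide whose nitrogen keeps its hydrogen and is bonded to C7. C7 also bears a methyl group and is joined by the double bond to C3, a bare methylene end with two hydrogens. So all the substitution on the alkene stands at C7, and C3 carries none.

The pairing as drawn is specific: N2, the substituted end of the azide, bonds to C3, the methylene end of the alkene, and N1, the open end of the azide, bonds to C7, the substituted carbon.

The product has a new ring of five atoms, closed by N2-C3 and N1-C7. In that ring N2 bears the cyanomethyl group, N1 and N5 share a double bond, C3 is a ring methylene, and C7 is a stereocentre bearing the methyl group, the amide nitrogen, N1 and C3. The formal charges of the azide are gone.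

Electronic energies in the gas phase, barriers from the separated molecules; both levels on geometries from B3LYP-D3(BJ)/def2-SVP. This step's barrier is 19.8 kcal/mol at M06-2X/def2-TZVP and 17.4 kcal/mol at ωB97M-V/def2-TZVP: it moves by -2.4 kcal/mol. The class's own record, 443 steps computed alike: a median move of -2.4 kcal/mol, eight of ten from -2.7 kcal/mol to -1.9 kcal/mol: this step lies inside that span. For a next step of this class computed alike: add the class's median to the barrier at M06-2X/def2-TZVP and allow for 0.5 kcal/mol: so near the sum came to the barrier at ωB97M-V/def2-TZVP in eight of ten or more of these steps. On this step itself 19.8 kcal/mol with the median added gives 17.4 kcal/mol, 0.0 kcal/mol from the 17.4 kcal/mol at ωB97M-V/def2-TZVP: within that allowance.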